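I begin with the groups beside each carbonyl carbon and each amide nitrogen. Here is the first drawing: `c1cc(OC)c(Cl)cc1S(=[O:1])([C@@]1(CC2(CCNCC2)CC1)[C:4]([NH:7][c:3]1ccccc1[NH2:6])=[O:2])=O`, case A. C4 sits on a quaternary carbon of a cyclopentane ring. That carbon also bears a sulfonyl group, and O1 is on its sulfur. N7 holds H7 and C3. C3 belongs to a benzene ring, and the ring carbon beside C3 carries an amino group with H6 on its nitrogen. Farther out I see a spiro piperidine ring and a benzene ring with chloro and methoxy groups on the sulfonyl sulfur. Now the second drawing: `c1c(ccc(c1)[C@@H:11](C)[C:10](=[O:13])[NH:12][c:9]1[n:8]cco1)OS(=O)(=O)C(F)(F)F`, case B. C10 sits on C11, and C11 carries a methyl group, a hydrogen and a benzene ring. That ring has a trifluoromethanesulfonate ester at its para position. N12 holds H12 and C9. C9 is the oxazole carbon between the ring oxygen and N8. The neural network potential OrbMol v2 provided structures and energies. What is alike? Each axis joins a carbonyl carbon to a nitrogen with a hydrogen and an aromatic ring carbon. Each shows a turn about the bond from carbon to nitrogen of an N-aryl amide. What differs there? C4 has a quaternary neighbour with a sulfonyl group, while C10 has a neighbour with a hydrogen. N7 bears a benzene ring with an amino arm, while N12 bears an oxazole. The molecules differ in more than the groups beside the axis. I take case A first, and I ask how tall its climb is. Energies are gas-phase electronic energy, measured from the first minimum. I read a barrier of 19.7 kcal/mol for case A. A single starting conformer stands behind each barrier. The step of case A ends 8.6 kcal/mol above its start. What happens at the axis itself? C4-N7 of case A reads 1.44 Å in the transition state, against 1.35 Å at the start and 1.37 Å at the end. C3 and H7 of case A trade places: C3 is on the side of O2 at the start, H7 at the end. Does the sulfonyl oxygen stay near H7 on the way up? The contact H7···O1 of case A moves from 2.1 Å through 2.2 Å in the transition state to 3.9 Å. Does the amino arm keep H6 near the carbonyl oxygen? At the start the contact H6···O2 of case A is 2.0 Å, at the transition state 2.6 Å, at the end 3.5 Å. What does the benzene ring on N7 do? N7-C3 of case A turns as well on the way. OrbMol v2 was built to copy ωB97M-V/def2-TZVPD. Case B comes next. I write down a saddle point 14.6 kcal/mol above the start for case B and a barrier of 11.3 kcal/mol for the way back of case B. The end of case B lies 3.3 kcal/mol above the start. H12 and C9 of case B trade places: H12 is on the side of O13 at the start, C9 at the end. I follow that exchange by its angles. The torsion angle O13-C10-N12-H12 of case B is about 5° at the start, 75° at the saddle and about -170° at the end. At the start the dihedral angle O13-C10-N12-C9 of case B is about 180°, at the transition state -60°, at the end about 0°. At the transition state H12 and C9 of case B straddle the carbonyl plane and lean toward O13. At the start C10-N12 of case B is 1.39 Å, at the transition state 1.46 Å, at the end 1.38 Å. What becomes of the nitrogen? The sum of the three bond angles at N12 of case B moves from 360° through about 345° in the transition state to 359°. What do the other bonds at the carbonyl carbon do? C10-O13 of case B reads 1.19 Å in the transition structure, against 1.21 Å at the start and 1.21 Å at the end. C10-C11 of case B moves from 1.52 Å through 1.51 Å at the saddle point to 1.53 Å. Does the oxazole stay still? The group joined through N12-C9 of case B turns as well. The twist about N12-C9 (zero when flat) of case B is about 20° at the start, about 35° at the saddle point and about 25° at the end. One saddle point was located per molecule, and more may exist. Which of the barriers stands higher? The barrier of case A is 5.1 kcal/mol higher than that of case B.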